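Look at the groups on the reacting atoms in this step: `Cl/[CH:7]=[CH:1]\[CH2:8][N:4]=[N+:3]=[N-:2]>>Cl[C@@H:7]([N:2]=[N+:3]=[N-:4])[CH:1]=[CH2:8]`. As drawn, from left to right, this step is a [3,3]-sigmatropic shift of an allylic azide (Winstein rearrangement). What do you see on the left? C8 is a methylene carbon that carries the azide through N4, and it is joined to C1. C1 is double-bonded to C7, and C7 bears one hydrogen and a chlorine atom. The terminal nitrogen of the azide is N2, with the formal negative charge. And on the right? The product is again an allylic azide, now with the chlorine and the azide on one carbon: C7 bears hydrogen, chlorine, N2 and C1, four different groups, and its configuration is drawn as a defined one. C8 is the terminal methylene carbon of a vinyl group. Which bonds change? N2-C7 forms and N4-C8 is lost. C8-C1 rises to a double bond, and C1-C7 drops to a single bond. N4 is the terminal nitrogen here, with the formal negative charge. One set of geometries, optimised at B3LYP-D3(BJ)/def2-SVP, serves both levels; electronic energies in the gas phase are used throughout; by reaction energy is meant the difference between the reactant and the product, each at its lowest located minimum. For this step the calculation gives a reaction energy of 0.1 kcal/mol at M06-2X/def2-TZVP and of -0.3 kcal/mol at ωB97M-V/def2-TZVP, a shift of -0.4 kcal/mol; so the reaction energy changes sign with the level. Within the class, over 108 counted steps, the median shift is -0.7 kcal/mol and eight of ten fall between -1.0 kcal/mol and -0.1 kcal/mol; this step, one of those counted, lies inside that span. With a further step of this class in hand, the class's rule gives that step's reaction energy at ωB97M-V/def2-TZVP as the one at M06-2X/def2-TZVP less 0.7 kcal/mol, give or take 0.6 kcal/mol, as far as that span reaches from the median; such a margin covers the move from one level to the other and says nothing of the error left at the second. This step by the rule: 0.1 kcal/mol less 0.7 kcal/mol comes to -0.6 kcal/mol; the calculation at ωB97M-V/def2-TZVP has -0.3 kcal/mol, a gap of 0.3 kcal/mol, inside the margin.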